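`CC[C:4]#[N+:7][N-:5]c1ccccc1.CC(=O)[C:9]#[CH:6]`

Question: how high is the barrier of this step, and which number does the word barrier stand for? In the first reactant, C4 carries an ethyl group and N5 a phenyl group, with N7 between them. In the second reactant, C9 carries an acetyl group and C6 a hydrogen. The reaction as drawn is `CC[C:4]#[N+:7][N-:5]c1ccccc1.CC(=O)[C:9]#[CH:6]>>CC[c:4]1[n:7][n:5](-c2ccccc2)[c:9](C(C)=O)[cH:6]1`. Two bonds form, C4-C6 and N5-C9.

The step drawn here, read from left to right, is a 1,3-dipolar cycloaddition of a nitrile imine to an alkyne.

From the structures alone, the forecaster reasoned that the nitrile imine would act as a nucleophilic dipole. It expected the acetyl group to lower the frontier orbital energy of the alkyne. A small frontier orbital gap should then keep the barrier down. The phenyl group on N5 was thought to reduce the reactivity of the dipole slightly. The forecaster expected the step to run strongly downhill. It reasoned that two pi bonds would be traded for two sigma bonds. A pyrazole ring conjugated with the phenyl and acetyl groups should add to the gain, and so should the loss of the linear dipole.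

A number needs a convention first: unless something else is named, barriers are counted from the separated molecules and given in electronic energy, in the gas phase, at ωB97M-V/def2-TZVP//B3LYP-D3(BJ)/def2-SVP. On this footing, the calculation places the saddle point at a 1.7 kcal/mol barrier at ωB97M-V/def2-TZVP//B3LYP-D3(BJ)/def2-SVP in the gas phase, in electronic energy, above the separated molecules. The blind forecast of 12.0 kcal/mol for the barrier in electronic energy above the separated molecules at ωB97M-V/def2-TZVP//B3LYP-D3(BJ)/def2-SVP in the gas phase lies 10.3 kcal/mol over the calculated value. The same saddle point also carries a 6.9 kcal/mol barrier at ωB97M-V/def2-TZVP//B3LYP-D3(BJ)/def2-SVP in the gas phase, in electronic energy, above the complex of the two partners.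

Now the kind of energy changes, one term at a time. Zero-point energy gives a 2.4 kcal/mol barrier at ωB97M-V/def2-TZVP//B3LYP-D3(BJ)/def2-SVP in the gas phase, in electronic energy with zero-point energy, above the separated molecules. Enthalpy gives a 2.2 kcal/mol barrier at ωB97M-V/def2-TZVP//B3LYP-D3(BJ)/def2-SVP in the gas phase, in enthalpy, above the separated molecules. The free energy of activation is the free-energy difference between the transition state and the reactants, and it is the quantity that enters a rate expression. Going from electronic energy to free energy (harmonic, 1 atm) at B3LYP-D3(BJ)/def2-SVP in the gas phase raises the barrier, counted from the separated molecules, by 13.5 kcal/mol. With the better level of the single points, the harmonic treatment gives a 15.2 kcal/mol barrier at ωB97M-V/def2-TZVP//B3LYP-D3(BJ)/def2-SVP in the gas phase, in free energy (harmonic, 1 atm), above the separated molecules. The treatment of the low modes comes next and gives a 16.0 kcal/mol barrier at ωB97M-V/def2-TZVP//B3LYP-D3(BJ)/def2-SVP in the gas phase, in free energy (low modes after Grimme, 1 atm), above the separated molecules. The other standard state gives a 13.3 kcal/mol barrier at ωB97M-V/def2-TZVP//B3LYP-D3(BJ)/def2-SVP in the gas phase, in free energy (harmonic, 1 M), above the separated molecules. Both changes at once give a 14.1 kcal/mol barrier at ωB97M-V/def2-TZVP//B3LYP-D3(BJ)/def2-SVP in the gas phase, in free energy (low modes after Grimme, 1 M), above the separated molecules.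

What remains is where the step leads. The step has a reaction energy of -101.5 kcal/mol at B3LYP-D3(BJ)/def2-SVP in the gas phase, in electronic energy, between the minima at the two ends of the path. The path shows a reaction energy of -104.9 kcal/mol at ωB97M-V/def2-TZVP//B3LYP-D3(BJ)/def2-SVP in the gas phase, in electronic energy, between the minima at the two ends of the path. The two sides show a reaction energy of -110.0 kcal/mol at ωB97M-V/def2-TZVP//B3LYP-D3(BJ)/def2-SVP in the gas phase, in electronic energy, between the separate, relaxed molecules of the two sides. The blind forecast of -72.0 kcal/mol for the reaction energy in electronic energy between the separate, relaxed molecules of the two sides at ωB97M-V/def2-TZVP//B3LYP-D3(BJ)/def2-SVP in the gas phase lies 38.0 kcal/mol over the calculated value.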